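`Cl[C:2]([CH:3]=[C:10]=[O:5])=[O:1].C[C:4](CC(F)F)=[O:8]>>C[C@:4]1(CC(F)F)[O:1][C:2](Cl)=[CH:3][C:10](=[O:5])[O:8]1`

`CC(C)O[C:2](=[O:1])[CH:3]=[C:10]=[O:5].C[C:4](CC(F)F)=[O:8]>>CC(C)O[C:2]1=[CH:3][C:10](=[O:5])[O:8][C@:4](C)(CC(F)F)[O:1]1`

Taken from left to right as drawn, each of the two reactions is a [4+2] cycloaddition of an alpha-oxoketene with a carbonyl compound to a 1,3-dioxin-4-one.

Same in the chloro member and the isopropoxy member: the ketone on the left-hand side, where C4 carries a methyl group and a difluoroethyl chain and is double-bonded to O8, and the chain O1, C2, C3, C10, O5 of the other molecule, with a double bond between O1 and C2 and another between C3 and C10. Each left-hand side holds two separate molecules. Each right-hand side holds one molecule with a six-membered ring.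

That ring runs O1, C2, C3, C10, O8, C4 and back to O1. Two bonds form: O1-C4 and C10-O8. No connection between two atoms is gone as drawn; what goes is double-bond character. C4-O8 drops to a single bond, O1-C2 drops to a single bond, and C3-C10 drops to a single bond. C2-C3 rises to a double bond. C4, flat on the left-hand side, is a stereocentre on the right-hand side, bonded to both O1 and O8.

The one group that changes stands on C2: a chlorine atom in the chloro member, an isopropoxy group bound through its oxygen in the isopropoxy member. On the left-hand side C2 is the carbonyl carbon bearing that group. On the right-hand side the group is still on C2, now a ring carbon between O1 and C3. So on both sides it sits on an atom whose bonds change, next to O1, which is one end of the new O1-C4 bond, and with C3 between it and C10, the carbon of the new C10-O8 bond.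

The four numbers rest on the structures optimised at B3LYP-D3(BJ)/def2-SVP; two reaction energies within 1.0 kcal/mol of each other are too close to call; otherwise the more negative one is named as the lower; a reaction energy is, for both members, the difference between the separate, relaxed molecules of the two sides, left-hand side subtracted from right-hand side; only the level changes; the reaction energies stay electronic and in the gas phase.

The reaction energies at B3LYP-D3(BJ)/def2-SVP are -19.4 kcal/mol (the chloro member) and -19.6 kcal/mol (the isopropoxy member): a difference of 0.2 kcal/mol, too close to call.

The chloro member has a reaction energy of -11.6 kcal/mol at B3LYP-D3(BJ)/def2-TZVP, the isopropoxy member one of -10.5 kcal/mol: the chloro member is lower in reaction energy by 1.1 kcal/mol.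

Subtracting the chloro member's reaction energy from the isopropoxy member's gives the energy of a formal exchange: the isopropoxy member's reaction forwards, the chloro member's backwards.

Between B3LYP-D3(BJ)/def2-SVP and B3LYP-D3(BJ)/def2-TZVP the shifts in reaction energy are +7.8 kcal/mol for the chloro member, +9.1 kcal/mol for the isopropoxy member; the difference was -0.2 kcal/mol and becomes +1.1 kcal/mol: a change of 1.3 kcal/mol.

Within the class (828 counted pairs from 470 reactions), this change of level shifts a reaction energy by 7.5 kcal/mol and the difference within a pair by 0.5 kcal/mol, median sizes; in eight pairs out of ten the difference changes by at most 1.0 kcal/mol; a lower member can be named at B3LYP-D3(BJ)/def2-SVP in 555 pairs: at B3LYP-D3(BJ)/def2-TZVP the same member is lower in 506, the other in none, and the call is too close in 49; this pair was itself counted for the class.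

Looking ahead to the next pair of this class, the difference at B3LYP-D3(BJ)/def2-TZVP can be put equal to the one at B3LYP-D3(BJ)/def2-SVP, a rule that is off by 1.0 kcal/mol or less eight times out of ten; the lower member stays the lower in 506 of 555 pairs that can be ranked; one reaction energy alone shifts by 7.5 kcal/mol in the median, at least double the 0.5 kcal/mol of a difference; the accuracy of either level is not what these counts test.

This pair: a change of 1.3 kcal/mol in the difference, outside the 1.0 kcal/mol that covers eight pairs in ten; at B3LYP-D3(BJ)/def2-SVP no lower member can be named, while at B3LYP-D3(BJ)/def2-TZVP the chloro member lies lower.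

How often such an estimate holds was counted on some computed cases of the class; for further cases it may hold less often.

On the same geometries the more reliable ωB97M-V/def2-TZVP gives reaction energies of -19.0 kcal/mol for the chloro member and -16.8 kcal/mol for the isopropoxy member.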